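Read from the drawing, `[H]/N=[CH:6]/[N+:1](=[CH:3]/C)[CH-:8]C>>[H]/N=[CH:6]/[CH:8](C)/[N:1]=[CH:3]\C` places a methyl group on C8, a second methyl group on C3, and on C6 a hydrogen and a double bond to an imine nitrogen that itself carries a hydrogen. In this step, as in every member of its class, a carbon-carbon bond forms and a carbon-nitrogen bond breaks; the members are steps that start from one molecule, all from a public data set and recomputed here. For the class it counts which bonds change and which of them share an atom, nothing else in the molecule; no member has more than 10 non-hydrogen atoms. The reactant is a single open-chain molecule with formal charges on two neighbouring atoms: N1 carries the positive charge and C8 the negative one. N1 is bonded to three carbons, by a double bond to C3 and by single bonds to C6 and C8. Besides its methyl group and N1, C8 bears one hydrogen. The chain of C3, N1 and C8 is an azomethine ylide, and the iminomethyl group, made up of C6 and its imine nitrogen, is attached to the central nitrogen of that chain. The two bonds that change as drawn meet at C6. C6-N1 breaks and C8-C6 forms in the same step, which carries the iminomethyl group from N1 to the neighbouring C8. In the neutral open-chain product, the new bond gives C8 four single bonds, to hydrogen, the methyl group, C6 and N1, and N1 bears C8 and its double bond to C3, with both formal charges gone. On geometries from B3LYP-D3(BJ)/def2-SVP throughout: electronic energies in the gas phase, with barriers from the minimum at the reactant end of the path. This step's barrier reads 24.4 kcal/mol at B3LYP-D3(BJ)/def2-SVP and 21.9 kcal/mol at ωB97M-V/def2-TZVP, a move by -2.5 kcal/mol. The class's own record, 155 steps computed alike: a median move of +0.3 kcal/mol, eight of ten from -5.1 kcal/mol to +6.3 kcal/mol: this step lies inside that span. A small median move, +0.3 kcal/mol: the allowance is what to mind; for a next step computed alike expect the barrier at ωB97M-V/def2-TZVP within 6.0 kcal/mol of its barrier at B3LYP-D3(BJ)/def2-SVP plus the class's median: eight of ten or more of the counted steps lay inside. On this step itself the barrier at B3LYP-D3(BJ)/def2-SVP lies 2.5 kcal/mol from the one at ωB97M-V/def2-TZVP; the median added brings it to 24.7 kcal/mol, 2.8 kcal/mol away: within the allowance; on this step the median added makes the miss larger, not smaller. This step is one of the 155 steps counted.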